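The bonds to be made in `CC(=O)[N-:9][N+:7](C)=[CH2:3].C/[CH:5]=[CH:1]\OC(F)(F)F>>CC(=O)[N:9]1[N:7](C)[CH2:3][C@@H:5](C)[C@H:1]1OC(F)(F)F` are C3-C5 and N9-C1. In the same step C3-N7 drops to a single bond and C5-C1 drops to a single bond. The drawn product holds a five-membered ring with two neighbouring nitrogen atoms. Within it, C1 carries the trifluoromethoxy group, C5 the methyl group, N9 the acetyl group and N7 a second methyl group. As drawn, from left to right, this step is a 1,3-dipolar cycloaddition of an azomethine imine to an alkene. The transition state between these structures has the endo shape, with methyl as the reference group on the alkene. How high does that saddle point lie? Is its height one number, or several, depending on the kind of energy quoted? And where does the step lead once the ring is closed?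

Any height needs a convention: the level is ωB97M-V/def2-TZVP//B3LYP-D3(BJ)/def2-SVP in the gas phase, the energies are given in electronic energy and a barrier is counted from the separated molecules, unless something else is named. Under it, the calculation finds a barrier that comes to 12.9 kcal/mol in electronic energy above the separated molecules at ωB97M-V/def2-TZVP//B3LYP-D3(BJ)/def2-SVP in the gas phase. This bare electronic figure is the start of a ladder of energy kinds, all belonging to one and the same saddle point. The zero-point term enters next, and with it comes a barrier that comes to 14.4 kcal/mol in electronic energy with zero-point energy above the separated molecules at ωB97M-V/def2-TZVP//B3LYP-D3(BJ)/def2-SVP in the gas phase. The barrier, counted from the separated molecules, rises by 1.5 kcal/mol when electronic energy with zero-point energy takes the place of electronic energy at B3LYP-D3(BJ)/def2-SVP in the gas phase. Enthalpy is the next kind on the ladder, with a barrier that comes to 13.8 kcal/mol in enthalpy above the separated molecules at ωB97M-V/def2-TZVP//B3LYP-D3(BJ)/def2-SVP in the gas phase. The barrier, counted from the separated molecules, moves by 0.9 kcal/mol when enthalpy takes the place of electronic energy at B3LYP-D3(BJ)/def2-SVP in the gas phase: the two values count as about the same.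

The free energy of activation is the difference in Gibbs free energy between the transition state and the separated reactants at a given temperature and standard state. The harmonic treatment of the vibrations gives a barrier that comes to 28.6 kcal/mol in free energy (harmonic, 1 atm) above the separated molecules at ωB97M-V/def2-TZVP//B3LYP-D3(BJ)/def2-SVP in the gas phase. The barrier, counted from the separated molecules, rises by 15.7 kcal/mol when free energy (harmonic, 1 atm) takes the place of electronic energy at B3LYP-D3(BJ)/def2-SVP in the gas phase. The low modes are the next choice, and their treatment after Grimme gives a barrier that comes to 28.9 kcal/mol in free energy (low modes after Grimme, 1 atm) above the separated molecules at ωB97M-V/def2-TZVP//B3LYP-D3(BJ)/def2-SVP in the gas phase. The standard state is the final choice on the ladder. With it, the harmonic treatment has a barrier that comes to 26.7 kcal/mol in free energy (harmonic, 1 M) above the separated molecules at ωB97M-V/def2-TZVP//B3LYP-D3(BJ)/def2-SVP in the gas phase. The treatment after Grimme has a barrier that comes to 27.0 kcal/mol in free energy (low modes after Grimme, 1 M) above the separated molecules at ωB97M-V/def2-TZVP//B3LYP-D3(BJ)/def2-SVP in the gas phase.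

There remains the question of where the step leads. The step has a -38.9 kcal/mol reaction energy in electronic energy between the minima at the two ends of the path at B3LYP-D3(BJ)/def2-SVP in the gas phase. The path has a -43.9 kcal/mol reaction energy in electronic energy between the minima at the two ends of the path at ωB97M-V/def2-TZVP//B3LYP-D3(BJ)/def2-SVP in the gas phase.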